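How high is the barrier of this step, when one and the same saddle point can be quoted as several different numbers?

Look first at the structures as drawn: `C=C[C:4]#[N+:8][O-:6].C/[CH:5]=[N:1]/C>>C=C[C:4]1=[N:8][O:6][C@H:5](C)[N:1]1C`. On the left, C4 carries a vinyl group and is triple-bonded to N8, which bears the formal positive charge and holds O6, the negatively charged end. In the partner, C5 carries a methyl group and a hydrogen and is double-bonded to N1, which carries a methyl group of its own. Two bonds form, C4-N1 and O6-C5, while C4-N8 drops to a double bond and N1-C5 drops to a single bond. The product has a five-membered ring of C4, N8, O6, C5 and N1.

As drawn, from left to right, this step is a 1,3-dipolar cycloaddition of a nitrile oxide to an imine.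

How high is the saddle point on the way there? In which kind of energy is that height given, and from which zero is it counted?

Let us fix a convention: unless something else is named, an energy here is an electronic energy at ωB97M-V/def2-TZVP on geometries from B3LYP-D3(BJ)/def2-SVP in the gas phase, and a barrier is counted from the separated molecules. On this footing the calculation gives a 9.1 kcal/mol barrier in electronic energy above the separated molecules at ωB97M-V/def2-TZVP//B3LYP-D3(BJ)/def2-SVP in the gas phase.

Now take the kinds of energy in turn. Zero-point energy comes first, with a 10.1 kcal/mol barrier in electronic energy with zero-point energy above the separated molecules at ωB97M-V/def2-TZVP//B3LYP-D3(BJ)/def2-SVP in the gas phase. Enthalpy is next, and it brings a 9.6 kcal/mol barrier in enthalpy above the separated molecules at ωB97M-V/def2-TZVP//B3LYP-D3(BJ)/def2-SVP in the gas phase. Free energy follows, and here the saddle point has a 22.2 kcal/mol barrier in free energy (harmonic, 1 atm) above the separated molecules at ωB97M-V/def2-TZVP//B3LYP-D3(BJ)/def2-SVP in the gas phase. The treatment of the low modes comes next, and it leads to a 22.5 kcal/mol barrier in free energy (low modes after Grimme, 1 atm) above the separated molecules at ωB97M-V/def2-TZVP//B3LYP-D3(BJ)/def2-SVP in the gas phase.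

One choice remains among these kinds. For dissolved species, the standard state is the reference concentration at which each species is counted, here a molar one in place of a pressure. The harmonic treatment on that reference comes to a 20.3 kcal/mol barrier in free energy (harmonic, 1 M) above the separated molecules at ωB97M-V/def2-TZVP//B3LYP-D3(BJ)/def2-SVP in the gas phase. The low-mode treatment on the same reference comes to a 20.6 kcal/mol barrier in free energy (low modes after Grimme, 1 M) above the separated molecules at ωB97M-V/def2-TZVP//B3LYP-D3(BJ)/def2-SVP in the gas phase.

So far every count has begun at the separated molecules. Where else can a count begin? The two partners also form a complex, a minimum at the reactant end of the path. That zero yields a 15.7 kcal/mol barrier in electronic energy above the complex of the two partners at ωB97M-V/def2-TZVP//B3LYP-D3(BJ)/def2-SVP in the gas phase. In free energy, the same zero yields a 17.7 kcal/mol barrier in free energy (harmonic, 1 M) above the complex of the two partners at ωB97M-V/def2-TZVP//B3LYP-D3(BJ)/def2-SVP in the gas phase. How far apart do the two zeros lie? Counted from the complex of the two partners the barrier in electronic energy at B3LYP-D3(BJ)/def2-SVP in the gas phase is 8.9 kcal/mol higher than counted from the separated molecules. The depth of the complex is no sharp number here: in a double-zeta basis close partners borrow each other's basis functions, and that lowers both the complex and the transition state by a few kcal/mol against the separated molecules.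

Where does the step lead? It ends at `C=CC1=NO[C@H](C)N1C`. The step has a reaction energy in electronic energy between the minima at the two ends of the path at ωB97M-V/def2-TZVP//B3LYP-D3(BJ)/def2-SVP in the gas phase that comes to -37.6 kcal/mol. The path shows a reaction energy in electronic energy between the minima at the two ends of the path at B3LYP-D3(BJ)/def2-SVP in the gas phase that comes to -29.8 kcal/mol.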